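Question: which atoms of the two molecules below join, and which bonds change, when they become one molecule?

The oxoketene `C[C:6](=[O:10])[CH:1]=[C:2]=[O:4]` has a methyl group on its ketone carbon C6, which carries O10 and is joined through C1, a carbon with one hydrogen, to the ketene carbon C2, which carries O4. The alkyne `Clc1ccc([C:8]#[CH:5])cc1` has a hydrogen on its end carbon C5 and a chlorophenyl group, chlorine para, on C8. The product drawn is the single molecule `C[c:6]1[o:10][cH:5][c:8](-c2ccc(Cl)cc2)[c:2](=[O:4])[cH:1]1`. As drawn, from left to right, this step is a [4+2] cycloaddition of an alpha-oxoketene with an alkyne to a 4H-pyran-4-one.

Two bonds form. O10-C5 joins the ketone oxygen of the oxoketene to the hydrogen-bearing alkyne carbon, and C2-C8 joins the ketene carbon to the alkyne carbon with the chlorophenyl group. The product side has a ring of six atoms, one of them oxygen. No bond breaks outright: the remaining changes in the drawing are changes of bond order. O10-C6 drops to a single bond, and O10 becomes the ring oxygen between C6 and C5. C6-C1 rises to a double bond, and C1-C2 drops to a single bond. C5-C8, a triple bond in the alkyne, is a double bond in the product. C2 ends as a ring ketone carbon with O4 as its oxygen, next to C8 and its chlorophenyl group, while the methyl group on C6 ends next to the ring oxygen.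

The geometries, the harmonic frequencies and the energies all come from one level, B3LYP-D3(BJ)/def2-SVP in the gas phase; a reaction energy here is the product side's energy less the reactant side's, taken between the separate, relaxed molecules of the two sides; the class is one in which two molecules become one. The electronic reaction energy of this step, -62.2 kcal/mol, becomes -56.5 kcal/mol with zero-point energy: the correction amounts to +5.7 kcal/mol. The correction is a change in zero-point energy, the energy that every vibration keeps even at absolute zero: one molecule made from two has more vibrations than the two had together. Leaving the class aside and counting all 22,029 computed steps in which two molecules become one, none larger than 28 non-hydrogen atoms, the middle one of the corrections is +4.5 kcal/mol; four in five stay between +3.4 kcal/mol and +5.6 kcal/mol; so a step of no known class is estimated by its electronic reaction energy plus 4.5 kcal/mol, with 1.1 kcal/mol as the margin. That margin comes from the classes counted, most of them cycloadditions, and holds less often outside them. The 277 steps counted for this class have their median correction at +5.6 kcal/mol, and four in five of the corrections lie between +5.1 kcal/mol and +6.2 kcal/mol; this step lies inside that range. The finer rule puts the reaction energy with zero-point energy of a further step of the class at its electronic reaction energy plus 5.6 kcal/mol, margin 0.6 kcal/mol, that range's farthest reach from its median; the margins told here describe the correction's spread, not the reaction energy's accuracy. This step by the coarser rule: -57.7 kcal/mol, against -56.5 kcal/mol from the calculation, a gap of 1.2 kcal/mol, outside that rule's margin of 1.1 kcal/mol. The class's rule yields -62.2 kcal/mol plus 5.6 kcal/mol, that is -56.6 kcal/mol, and leaves 0.1 kcal/mol to the computed -56.5 kcal/mol: inside the class's margin of 0.6 kcal/mol; on this step the class's rule is the closer of the two.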